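Look first at what the drawing gives you. Here is the acetyl member: `CC(=O)[C:7](=[O:4])[C:5](C)([OH:1])[CH3:2]>>CC(=O)[C:7]([OH:4])([CH3:2])[C:5](C)=[O:1]`. The methyl carbon C2 sits on the carbinol carbon C5, which also carries the hydroxyl group with O1 and H1. Next door stands the carbonyl carbon C7 with its oxygen O4. C5-C2 breaks and C2-C7 forms, while O1-H1 breaks and O4-H1 forms. The alcohol and the ketone change places.

What is changed in the partner reaction? Only the group on C7, an atom that gains a bond. In `CC(=O)C(=O)C(C)(C)O` it is an acetyl group, in `[H]/N=C(\C)C(=O)C(C)(C)O` a 1-iminoethyl group, with a nitrogen bearing one hydrogen where the acetyl oxygen was.

What would you say from the structures alone? The forecaster reasoned that the methyl group arrives with its bonding electrons, so that a stronger electron sink beside C7 should help the acetyl member. It thought, on the other side, that the imine nitrogen would anchor the developing hydroxyl group on O4 through an internal contact. The forecaster expected this contact to outweigh the first effect. The forecaster also argued that the imine would give up less conjugation as the carbonyl bond at C7 lengthens. It expected the 1-iminoethyl member to have the lower barrier, by a clear margin.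

A word on conventions before any energy: the level is ωB97M-V/def2-TZVP//B3LYP-D3(BJ)/def2-SVP in the gas phase and the energies are given in electronic energy, unless something else is named; a barrier is counted from the minimum at the reactant end of the path. On which member comes out below: the blind forecast that the 1-iminoethyl member would have the lower barrier does not hold: the barrier in electronic energy above the minimum at the reactant end of the path at ωB97M-V/def2-TZVP//B3LYP-D3(BJ)/def2-SVP in the gas phase for the 1-iminoethyl member, 43.7 kcal/mol, is higher than that for the acetyl member, 41.4 kcal/mol. The blind forecast of 2.0 kcal/mol for the gap by which the 1-iminoethyl member would lie below the other, both barriers taken in electronic energy above the minimum at the reactant end of the path at ωB97M-V/def2-TZVP//B3LYP-D3(BJ)/def2-SVP in the gas phase, came out 4.3 kcal/mol too large. From one member to the other, the barrier in electronic energy above the minimum at the reactant end of the path at ωB97M-V/def2-TZVP//B3LYP-D3(BJ)/def2-SVP in the gas phase of the acetyl member lies 2.3 kcal/mol below that of the 1-iminoethyl member.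

Now you look at the two saddle points, where the reacting atoms form a ring of six atoms. You need one definition: by bond order is meant the Wiberg bond order in the IAO basis, at B3LYP-D3(BJ)/def2-SVP. The changed group stands on C7. Which bond at C7 do you ask about? Take the migrating methyl group: at the transition state of the acetyl member, C5-C2 is further along than C2-C7, and at the transition state of the 1-iminoethyl member, C2-C7 is less advanced than C5-C2. And the proton, compared with the methyl group? C2-C7 is further along than O4-H1 at the transition state of the acetyl member, and at the transition state of the 1-iminoethyl member, C2-C7 is further along than O4-H1. As for the position on the path, the transition state is early in both members. Setting the members side by side, the two members are about the same in the C2-C7 distance, the C5-C2 distance, the O1-H1 distance, the share of its change in bond order that C2-C7 has made, the share of its change in bond order that O4-H1 has made, the share of its change in bond order that C5-C2 has made and the share of its change in bond order that O1-H1 has made, all at the transition state. The contact at O4 is where you find a difference: O4-H1 at the transition state of the 1-iminoethyl member, 1.57 Å, is shorter than that bond at the transition state of the acetyl member, 1.61 Å.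

Where does each step end? In the calculation, the reaction energy in electronic energy between the minima at the two ends of the path at ωB97M-V/def2-TZVP//B3LYP-D3(BJ)/def2-SVP in the gas phase for the 1-iminoethyl member, -4.1 kcal/mol, is higher than that for the acetyl member, -6.7 kcal/mol.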